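Two bonds form in `Fc1cc(F)cc([CH2:7][OH:5])c1.C/[CH:3]=[N:4]/C>>Fc1cc(F)cc([CH:7]=[O:5])c1.C[CH2:3][NH:4]C`, H7-C3 and H5-N4, and two break, H7-C7 and O5-H5. I follow the hydrogens. H7 leaves C7 and ends on C3. H5 leaves O5 and ends on N4. C7-O5 rises to a double bond. C3-N4 drops to a single bond. The two fluorine atoms stay on the six-membered ring, and I set them aside.

The step drawn here, read from left to right, is an uncatalysed transfer of two hydrogens from an alcohol to an imine.

Now I fix what I am looking at. There is one saddle point here. Its structure and the minima on both sides come from an optimisation at B3LYP-D3(BJ)/def2-SVP. Every other level I take up is a single point on those structures. That leaves me with clear questions. How high is the barrier at the geometry's own level? What is the reaction energy there? What does each other level give for these two quantities, and how large is the shift in the barrier?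

I start with the geometry's own level. Barriers are counted from the separated molecules; unless something else is named they are given in electronic energy, in the gas phase, at B3LYP-D3(BJ)/def2-SVP. For this step the calculation has a barrier of 16.0 kcal/mol in electronic energy above the separated molecules at B3LYP-D3(BJ)/def2-SVP in the gas phase. Beside it I write down a reaction energy in electronic energy between the separate, relaxed molecules of the two sides at B3LYP-D3(BJ)/def2-SVP in the gas phase that comes to -7.3 kcal/mol.

I take the next level. The saddle point now carries a barrier of 24.5 kcal/mol in electronic energy above the separated molecules at B3LYP/6-31G(d)//B3LYP-D3(BJ)/def2-SVP in the gas phase. I note the shift straight away: going from B3LYP-D3(BJ)/def2-SVP to B3LYP/6-31G(d)//B3LYP-D3(BJ)/def2-SVP, in electronic energy in the gas phase, raises the barrier, counted from the separated molecules, by 8.5 kcal/mol. For the two sides of the step I get a reaction energy in electronic energy between the separate, relaxed molecules of the two sides at B3LYP/6-31G(d)//B3LYP-D3(BJ)/def2-SVP in the gas phase that comes to -8.2 kcal/mol.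

On to another name. Here I find a barrier of 26.5 kcal/mol in electronic energy above the separated molecules at M06-2X/def2-TZVP//B3LYP-D3(BJ)/def2-SVP in the gas phase. Again I want the shift. Going from B3LYP-D3(BJ)/def2-SVP to M06-2X/def2-TZVP//B3LYP-D3(BJ)/def2-SVP, in electronic energy in the gas phase, raises the barrier, counted from the separated molecules, by 10.6 kcal/mol. The two sides of the step now give a reaction energy in electronic energy between the separate, relaxed molecules of the two sides at M06-2X/def2-TZVP//B3LYP-D3(BJ)/def2-SVP in the gas phase that comes to -3.6 kcal/mol.

One name remains. The same saddle point here has a barrier of 26.3 kcal/mol in electronic energy above the separated molecules at ωB97M-V/def2-TZVP//B3LYP-D3(BJ)/def2-SVP in the gas phase. I write the shift beside it. Going from B3LYP-D3(BJ)/def2-SVP to ωB97M-V/def2-TZVP//B3LYP-D3(BJ)/def2-SVP, in electronic energy in the gas phase, raises the barrier, counted from the separated molecules, by 10.4 kcal/mol. I close the list with a reaction energy in electronic energy between the separate, relaxed molecules of the two sides at ωB97M-V/def2-TZVP//B3LYP-D3(BJ)/def2-SVP in the gas phase that comes to -4.7 kcal/mol.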